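`C[SiH:1](C)[O:2]/[CH:5]=[CH:3]\[CH:9]=[N:4]\c1ccoc1`

Reading the drawing first: O2 carries Si1, which has two methyl groups and one hydrogen, and N4 carries a furan ring. O2 sits on C5, N4 sits on C9, and C3 links C5 to C9, with double bonds drawn at C3-C5 and N4-C9. The whole step as drawn: `C[SiH:1](C)[O:2]/[CH:5]=[CH:3]\[CH:9]=[N:4]\c1ccoc1>>C[SiH:1](C)[N:4](c1ccoc1)/[CH:9]=[CH:3]\[CH:5]=[O:2]`. Going across, N4-Si1 forms and O2-Si1 breaks. C3-C5 drops to a single bond and N4-C9 drops to a single bond, while C9-C3 rises to a double bond and C5-O2 rises to a double bond.

As drawn, from left to right, this step is a 1,5-shift of a silyl group from oxygen to nitrogen.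

From the structures alone, how high should the barrier be? The forecaster pictured silicon bonded to O2 and N4 at once in a cyclic arrangement. It thought that silicon could expand its coordination. The forecaster expected the hydrogen on silicon to keep a pentacoordinate transition structure accessible. It reasoned that the barrier should sit clearly below that of a comparable carbon shift.

And the energy of the whole step? The forecaster judged the silicon-oxygen bond to be stronger than the silicon-nitrogen bond. That difference should push the step uphill. Trading an imine for a carbonyl should pull the other way. The forecaster argued that conjugation of the nitrogen lone pair into the enal would help as well. It concluded that the silicon-oxygen bond would dominate and leave the step endothermic.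

Now for energies. The level is ωB97M-V/def2-TZVP//B3LYP-D3(BJ)/def2-SVP in the gas phase and the energies are given in electronic energy, unless something else is named; a barrier is counted from the reactant at its lowest located minimum.

Starting from the bare electronic energy, the calculation finds a 6.1 kcal/mol barrier in electronic energy above the reactant at its lowest located minimum at ωB97M-V/def2-TZVP//B3LYP-D3(BJ)/def2-SVP in the gas phase. The blind forecast of 23.0 kcal/mol for the barrier in electronic energy above the reactant at its lowest located minimum at ωB97M-V/def2-TZVP//B3LYP-D3(BJ)/def2-SVP in the gas phase was 16.9 kcal/mol too high.

Next, the kinds of energy, one at a time. Zero-point energy is the vibrational energy that a molecule keeps even in its lowest state. With that term included, the saddle point stands at a 6.5 kcal/mol barrier in electronic energy with zero-point energy above the reactant at its lowest located minimum at ωB97M-V/def2-TZVP//B3LYP-D3(BJ)/def2-SVP in the gas phase. Enthalpy comes next, with a 5.7 kcal/mol barrier in enthalpy above the reactant at its lowest located minimum at ωB97M-V/def2-TZVP//B3LYP-D3(BJ)/def2-SVP in the gas phase. The harmonic treatment of free energy yields an 8.1 kcal/mol barrier in free energy (harmonic, 1 atm) above the reactant at its lowest located minimum at ωB97M-V/def2-TZVP//B3LYP-D3(BJ)/def2-SVP in the gas phase. Going from electronic energy to free energy (harmonic, 1 atm) at B3LYP-D3(BJ)/def2-SVP in the gas phase raises the barrier, counted from the reactant at its lowest located minimum, by 2.0 kcal/mol. Changing the standard state yields an 8.1 kcal/mol barrier in free energy (harmonic, 1 M) above the reactant at its lowest located minimum at ωB97M-V/def2-TZVP//B3LYP-D3(BJ)/def2-SVP in the gas phase. With the low modes treated differently, the calculation arrives at a 7.6 kcal/mol barrier in free energy (low modes after Grimme, 1 atm) above the reactant at its lowest located minimum at ωB97M-V/def2-TZVP//B3LYP-D3(BJ)/def2-SVP in the gas phase. The other standard state then yields a 7.6 kcal/mol barrier in free energy (low modes after Grimme, 1 M) above the reactant at its lowest located minimum at ωB97M-V/def2-TZVP//B3LYP-D3(BJ)/def2-SVP in the gas phase.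

Where does the count start? The minimum at the reactant end of the path is a starting point of its own, and from there the calculation has a 6.1 kcal/mol barrier in electronic energy above the minimum at the reactant end of the path at ωB97M-V/def2-TZVP//B3LYP-D3(BJ)/def2-SVP in the gas phase.

Last, where the step leads. The step ends with a reaction energy of 2.4 kcal/mol in electronic energy between the minima at the two ends of the path at ωB97M-V/def2-TZVP//B3LYP-D3(BJ)/def2-SVP in the gas phase. The two sides show a reaction energy of 2.4 kcal/mol in electronic energy between the separate, relaxed molecules of the two sides at ωB97M-V/def2-TZVP//B3LYP-D3(BJ)/def2-SVP in the gas phase. The geometry level itself shows a reaction energy of 2.3 kcal/mol in electronic energy between the minima at the two ends of the path at B3LYP-D3(BJ)/def2-SVP in the gas phase. The blind forecast of 4.0 kcal/mol for the reaction energy in electronic energy between the separate, relaxed molecules of the two sides at ωB97M-V/def2-TZVP//B3LYP-D3(BJ)/def2-SVP in the gas phase was 1.6 kcal/mol too high, which counts as a hit.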